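`c1ccc([C:5]#[N+:4][N-:1][C:6](c2cccnc2)=[CH2:3])cc1`

A phenyl ring sits on C5 and a pyridine ring on C6, and C3 is a methylene end carrying two hydrogens: `c1ccc([C:5]#[N+:4][N-:1][C:6](c2cccnc2)=[CH2:3])cc1>>c1ccc([C:5]2=[N:4][N:1]=[C:6](c3cccnc3)[CH2:3]2)cc1`. The pyridine ring is joined to C6 through a carbon that has one ring carbon between it and the ring nitrogen.

As drawn, from left to right, this step is a 1,5-electrocyclisation of an N-vinyl nitrile imine.

What is the molecule on the left? Its five reacting atoms run in an open chain in the order C5, N4, N1, C6, C3, with a triple bond at C5-N4 and a double bond at C6-C3. N4 bears a formal positive charge and N1 a formal negative charge, and the phenyl ring at one end of the chain faces the methylene group at the other end across those atoms.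

What is the molecule on the right? It is neutral, with no formal charges, and it holds a five-membered ring with two adjacent nitrogen atoms. That ring carries the phenyl ring and the pyridine ring as its two substituents.

Which bonds differ between the two sides? No pair of atoms bonded on the left is parted on the right. The new bond is C5-C3, and it closes the ring. C6-C3 drops to a single bond. N1-C6 rises to a double bond. C5-N4 stands as a double bond on the product side, in place of the triple bond. C5 has three neighbours on the product side: the phenyl ring, N4 and C3.

The energies are electronic, in the gas phase; reaction energies are differences between the reactant and the product, each at its lowest located minimum; one set of geometries, optimised at B3LYP-D3(BJ)/def2-SVP, serves both levels. At B3LYP-D3(BJ)/def2-SVP this step's reaction energy is -41.9 kcal/mol; at ωB97M-V/def2-TZVP it is -52.4 kcal/mol, a shift of -10.5 kcal/mol. Within the class, over 133 counted steps, the same change of level shifts the reaction energy by -11.2 kcal/mol in the median, by -12.4 kcal/mol to -10.3 kcal/mol in eight of ten; this step, one of those counted, lies inside that span. As to a further step of the class, take 11.2 kcal/mol off its reaction energy at B3LYP-D3(BJ)/def2-SVP to estimate the one at ωB97M-V/def2-TZVP, allowing 1.2 kcal/mol (how far the span above reaches from its median); the margin is on the shift between the two levels alone, not on how accurate either level is. Worked on this step, -41.9 kcal/mol less 11.2 kcal/mol makes -53.1 kcal/mol, against -52.4 kcal/mol at ωB97M-V/def2-TZVP, a gap of 0.7 kcal/mol, inside the margin.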